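`C[Si](C)(C)O[C@@H:8]1[CH:6]=[C:7](C(F)(F)F)[O:9]1>>C[Si](C)(C)O/[CH:8]=[CH:6]/[C:7](C(F)(F)F)=[O:9]`

`FC(F)(F)[C:7]1=[CH:6][C@@H:8](C2CC2)[O:9]1>>FC(F)(F)[C:7](/[CH:6]=[CH:8]/C1CC1)=[O:9]`

Read from left to right, both reactions drawn here are of one class: each is a four-electron ring opening of a 2H-oxete.

The single change between the two structures is the group on C8: the trimethylsiloxy member carries a trimethylsiloxy group there, attached through its oxygen atom, and the cyclopropyl member carries a cyclopropyl group, attached through a ring carbon. Each reactant is a four-membered ring of one oxygen atom and three carbon atoms, with one carbon-carbon double bond in the ring. Within it, O9 is bonded to C7 and to C8, C7 and C6 carry the double bond, and C8 is the saturated ring carbon, bearing one hydrogen and the changed group. C7 bears a trifluoromethyl group in both members. In both reactions one bond breaks, O9-C8, and the ring opens. C7-C6 drops to a single bond, C6-C8 rises to a double bond, and O9-C7 rises to a double bond. The changed group stands directly on a reacting atom: C8 loses its bond to O9 and becomes one end of the carbon-carbon double bond of the product. Each product is an open-chain ketone, with C7 as the carbonyl carbon bearing the trifluoromethyl group, and with the double bond C6-C8 drawn trans, the changed group at the end of the chain.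

No structure is optimised anew in the solvent model: the geometries are the gas-phase ones; electronic energy and the level B3LYP-D3(BJ)/def2-SVP apply to every barrier here; a barrier means, for both members, the height above the reactant at its lowest located minimum; which barrier is the lower is said only for gaps over 1.0 kcal/mol. For the trimethylsiloxy member the barrier in the gas phase is 8.5 kcal/mol, for the cyclopropyl member it is 17.5 kcal/mol; the gap is 9.0 kcal/mol, and the lower barrier is the trimethylsiloxy member's. The barriers in a conductor-like polarizable continuum model of acetonitrile are 5.6 kcal/mol for the trimethylsiloxy member and 14.7 kcal/mol for the cyclopropyl member, a gap of 9.1 kcal/mol with the trimethylsiloxy member as the lower. The barriers move by -2.9 kcal/mol for the trimethylsiloxy member and by -2.8 kcal/mol for the cyclopropyl member between the gas phase and the conductor-like model of acetonitrile: the gap (the cyclopropyl member's barrier less the trimethylsiloxy member's) goes from +9.0 kcal/mol to +9.1 kcal/mol and so moves by 0.1 kcal/mol. Over 368 counted pairs, made of 264 reactions of this class, a gap moves by 0.4 kcal/mol in the median where a barrier moves by 1.8 kcal/mol (sizes alone), and by 0.9 kcal/mol or less in eight pairs of ten; counted over the 296 pairs whose gap is called in the gas phase: the same order in the conductor-like model of acetonitrile in 287, the other order in none, too close to call in 9; this pair is among those counted. As for a further pair of this class, the gap in the conductor-like model of acetonitrile is usually found within 0.9 kcal/mol of the gap in the gas phase; a single barrier is another matter: its median move, 1.8 kcal/mol, is at least twice the gap's, 0.4 kcal/mol; these numbers leave aside how near the continuum model comes to the truth. The gap of this pair moves by 0.1 kcal/mol, which lies within the 0.9 kcal/mol that covers eight cases of ten; and the order stands: the lower barrier is the trimethylsiloxy member's in the gas phase and in the conductor-like model of acetonitrile.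

How often such an estimate holds was counted on some computed cases of the class; for further cases it may hold less often.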